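One group is all that differs between my two reactions. The alkyne `C#CCOC(=O)OC` carries a methoxycarbonyloxy group on its methylene carbon, and the alkyne `C#CCc1ncco1` carries an oxazol-2-yl group in that place. The first group joins the methylene through an oxygen. The second joins it through a ring carbon that stands between the ring's nitrogen and its oxygen. The other reactant, `[N-]=[N+]=Cc1ccccc1`, is the same in both.

I write out the methoxycarbonyloxy member with its labels: `c1ccc([CH:5]=[N+:9]=[N-:8])cc1.COC(=O)OC[C:7]#[CH:4]>>COC(=O)OC[C:7]1=[CH:4][C@@H:5](c2ccccc2)[N:9]=[N:8]1`. The labels mean the same in the oxazol-2-yl member. C5 is the carbon with the phenyl ring. N8 is the terminal nitrogen, N9 the nitrogen on C5. C7 is the inner alkyne carbon, the one on the methylene, and C4 is the terminal one. Two bonds form: C5-C4 and N8-C7. A ring of five atoms closes through C5, C4, C7, N8 and N9. C5-N9 drops to a single bond. C4-C7 is drawn triple on the left and double on the right.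

Now I place the change. The group is on no reacting atom. It stands on the methylene, and the methylene stands on C7, an atom that gains a bond. Does a group at that position reach the barrier? By how much? Does it reach the bond at C7? Does it reach the bond at C4?

I need energies now. Unless the sentence names something else, read every energy as electronic energy at ωB97M-V/def2-TZVP on geometries from B3LYP-D3(BJ)/def2-SVP in the gas phase and every barrier as measured from the separated molecules. I take the barrier pair. Going from the methoxycarbonyloxy member to the oxazol-2-yl member raises the barrier in electronic energy above the separated molecules at ωB97M-V/def2-TZVP//B3LYP-D3(BJ)/def2-SVP in the gas phase by 2.1 kcal/mol, from 13.4 kcal/mol to 15.5 kcal/mol.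

Next I go to the transition states, one bond at a time. The group's methylene is on C7. The bond to ask about next is N8-C7. How long is it in each member? What charge sits on N8 and on C7? Then I turn to C5-C4, on the other side of the ring. How long is that one, and what charges sit on C5 and C4? The charges are IAO charges and the bond orders are of Wiberg's kind, in the IAO basis, at B3LYP-D3(BJ)/def2-SVP. I set the members side by side: the two members are about the same in the C5-C4 distance, the N8-C7 distance, the charge on C5, the charge on N8, the charge on C4 and the charge on C7, all at the transition state.

Where on the path do the two transition states stand? The transition state is early in both members.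

I move to the end of the step, the ring against the separated reactants. The reaction energy in electronic energy between the separate, relaxed molecules of the two sides at ωB97M-V/def2-TZVP//B3LYP-D3(BJ)/def2-SVP in the gas phase for the methoxycarbonyloxy member, -55.8 kcal/mol, and that for the oxazol-2-yl member, -54.9 kcal/mol, are about the same.

One check remains. I hold the barrier gap I started from beside the pair from the method that made the geometries: the barrier in electronic energy above the separated molecules at B3LYP-D3(BJ)/def2-SVP in the gas phase for the oxazol-2-yl member, 12.3 kcal/mol, is higher than that for the methoxycarbonyloxy member, 10.2 kcal/mol.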